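How high is the barrier of the step below, and what margin does it call for on a further reaction of its class? In the reaction `O=[c:7]1[o:2][c:6](-c2ccc(-c3cccc(Cl)c3)o2)[n:5][s:4]1>>O=[C:7]=[O:2].Clc1cccc(-c2ccc([C:6]#[N+:5][S-:4])o2)c1`, a furan ring sits on C6 and a carbonyl oxygen on C7. The step drawn here, read from left to right, is a loss of carbon dioxide from a 1,3,4-oxathiazol-2-one to a nitrile sulfide. The left side holds one molecule and the right side two. The reactant is built on a five-membered ring that runs from C7 through O2, C6, N5 and S4 and back to C7. C7 is bonded to O2 and S4 within the ring and bears the carbonyl oxygen outside it. C6 stands between O2 and N5 and carries the one substituent of this ring; N5 and S4 carry none. That substituent is a furan, a ring of five atoms, joined to C6 through a carbon next to the furan oxygen. The other carbon next to that oxygen bears a phenyl ring, and this phenyl ring has a chlorine atom meta to the bond between the two rings. Two bonds break, C6-O2 and S4-C7, and both are bonds of the five-membered ring. They share no atom, so the ring comes apart into two fragments: one holds C7, O2 and the carbonyl oxygen, the other holds C6, N5, S4 and the furan. In the first fragment, C7-O2 rises to a double bond, and C7 now bears two double bonds to oxygen. In the second, C6-N5 rises to a triple bond, N5 bears a positive formal charge, and S4 is an end atom, bonded to N5 alone, with a negative formal charge. B3LYP-D3(BJ)/def2-SVP for energies, geometries and harmonic frequencies alike, an ideal gas at 298.15 K and 1 atm; in this class one molecule passes through the saddle point, and barriers count from the reactant at its lowest located minimum. Added here are the changes in zero-point energy and thermal enthalpy and the entropy term, which is minus the temperature times the change in entropy. In electronic energy 35.2 kcal/mol, in free energy 31.4 kcal/mol: this reaction's correction comes to -3.8 kcal/mol. The entropy term alone comes to -2.2 kcal/mol: a single molecule keeps its translation and nearly all its rotation on the way to the saddle point. Four in five of 197 counted reactions of the class show a correction from -4.0 kcal/mol to -2.9 kcal/mol, median -3.4 kcal/mol; here it lies inside that range. For a further reaction of the class: its electronic barrier less 3.4 kcal/mol, margin 0.6 kcal/mol: enough in at least four of five counted reactions. Here: 35.2 kcal/mol less 3.4 kcal/mol leaves 31.8 kcal/mol, against 31.4 kcal/mol computed: 0.4 kcal/mol apart, inside the margin. With the geometries unchanged, a better level, ωB97M-V/def2-TZVP, gives this step an electronic barrier of 43.4 kcal/mol.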